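`c1ccc(O[C:9](=[CH2:7])[N-:5][N+:2]#[C:1]c2ccccc2)cc1>>c1ccc(O[C:9]2=[N:5][N:2]=[C:1](c3ccccc3)[CH2:7]2)cc1`

`c1ccc([C:1]#[N+:2][N-:5][C:9](c2cccnc2)=[CH2:7])cc1>>c1ccc([C:1]2=[N:2][N:5]=[C:9](c3cccnc3)[CH2:7]2)cc1`

Each of the two reactions drawn here, read from left to right, is a 1,5-electrocyclisation of an N-vinyl nitrile imine.

One swap separates the phenoxy member from the 3-pyridyl member: the group on C9. In the phenoxy member, C9 carries an oxygen that links on to a phenyl ring. In the 3-pyridyl member, C9 is bonded straight to a carbon of a pyridine ring, and the ring nitrogen stands one carbon away from that attachment point. Everything else is drawn alike.

Each reactant is an open chain of five atoms, C1, N2, N5, C9, C7, with a phenyl ring on C1. C1-N2 is drawn as a triple bond with a formal positive charge on N2, N5 has a formal negative charge, and C9-C7 is a double bond to a methylene end.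

The bond changes are the same for both members. C1-C7 forms, joining the two ends of the chain, so a ring closes. Nothing breaks as drawn. C9-C7 drops to a single bond, N5-C9 rises to a double bond, and C1-N2 is drawn double on the product side. The varied group therefore sits on a reacting atom: C9 takes on no new partner, but two of its bonds change order, and it is bonded to C7, one end of the new bond.

Each product is a neutral five-membered ring of three carbons and two nitrogens. Going round, it reads C1, N2, N5, C9, C7, with the phenyl ring on C1, the varied group on C9, and C7 as the ring's methylene.

No lower barrier is named where the two lie within 1.0 kcal/mol; all barriers here come from one level, B3LYP-D3(BJ)/def2-SVP, in the gas phase; the zero of both barriers is the reactant at its lowest located minimum; the geometries come from B3LYP-D3(BJ)/def2-SVP for both kinds of energy, the harmonic frequencies from the same level; a zero-point-corrected energy holds the electronic energy and the zero-point energy of the harmonic vibrations.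

In electronic energy one finds a barrier of 18.5 kcal/mol for the phenoxy member and of 16.0 kcal/mol for the 3-pyridyl member; the gap is 2.5 kcal/mol, and the lower barrier is the 3-pyridyl member's.

In the zero-point-corrected energy the calculation gives 17.9 kcal/mol for the phenoxy member and 15.4 kcal/mol for the 3-pyridyl member, a gap of 2.5 kcal/mol with the 3-pyridyl member as the lower.

The change from electronic energy to the zero-point-corrected energy moves the phenoxy member's barrier by -0.6 kcal/mol and the 3-pyridyl member's by -0.6 kcal/mol: taken as the 3-pyridyl member's barrier less the phenoxy member's, the gap is -2.5 kcal/mol before the change and after, the same to the tenth.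

For the 86 pairs counted in this class, which 59 reactions make up, the sizes of the moves have these medians: 0.6 kcal/mol for a barrier, 0.1 kcal/mol for a gap; for eight of ten gaps the move is 0.1 kcal/mol or less; where the gap is called in electronic energy, in 41 pairs, the order holds in the zero-point-corrected energy in 36, turns in none and is too close to call in 5; the count takes in this pair too.

For a further pair of this class, the gap in electronic energy carries over to the zero-point-corrected energy as it is, within 0.1 kcal/mol in eight cases of ten; against a gap's 0.1 kcal/mol, a barrier's own median move is 0.6 kcal/mol: twice as much or more; these numbers leave aside how near the harmonic treatment comes to the truth.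

This pair's gap moves by 0.0 kcal/mol, within the allowance of 0.1 kcal/mol; and the order stands: the lower barrier is the 3-pyridyl member's in electronic energy and in the zero-point-corrected energy.

How often such an estimate holds was counted on some computed cases of the class; for further cases it may hold less often.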